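Read as drawn, the reactant `[H]/[N:5]=[CH:8]/[C:4](C(=O)O)([NH2:2])[CH2:9]C` carries four different groups on the quaternary carbon C4: a carboxylic acid group, the amino nitrogen N2 with its hydrogen H2, the methylene carbon C9 of an ethyl group, and the imine carbon C8, which is doubly bonded to N5. The product `[H]/[N:2]=[C:4](\C(=O)O)[CH:8]([NH2:5])[CH2:9]C` holds the same atoms with the two nitrogens in exchanged roles. In the product N2 is the imine nitrogen on C4, which bears the acid group, and N5 is an amino nitrogen on C8, which bears the ethyl group.

Four bonds must therefore change as drawn. C9-C4 breaks and C8-C9 forms, so the ethyl group changes its carbon neighbour. N2-H2 breaks and N5-H2 forms, so the hydrogen changes its nitrogen. Alongside these, C4-N2 rises to a double bond and C8-N5 drops to a single bond. The reacting atoms form a ring of six atoms at the saddle point.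

What would one expect from the structures alone? The forecaster reasoned that removing H2 from N2 should let that nitrogen push the ethyl group off C4. It reasoned also that placing H2 on N5 should make C8 pull the migrating carbon in. Because this charge separation was thought to be what makes the alkyl shift feasible, the forecaster expected the hydrogen transfer to be the more advanced component, with C9 expected at a long distance from C8. The forecaster judged a primary alkyl group to be a poor migrator, which should make the barrier high, and it expected the push and pull to take something off that height.

Where do the atoms stand at the saddle point? The calculation gives lengths of 2.33 Å for C8-C9 and 1.05 Å for N5-H2 and 1.87 Å for C9-C4 and 1.85 Å for N2-H2 at the transition state. On the forming carbon-carbon contact, the forecast of 2.10 Å for C8-C9 came out 0.23 Å too short. On the breaking bond to hydrogen, the forecast of 1.30 Å for N2-H2 came out 0.55 Å too short.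

Distances alone do not say how much of each change is done. A note on definitions: the charges are IAO charges and the bond orders are of Wiberg's kind, in the IAO basis, at B3LYP-D3(BJ)/def2-SVP on the data set's geometries. For the hydrogen, N2-H2 stands at 87% of its change in bond order at the transition state, and N5-H2 stands at 83% of its change in bond order. For the ethyl carbon, C9-C4 stands at 43% of its change in bond order, and C8-C9 stands at 20% of its change in bond order. On the comparison of the two components: the blind forecast that N2-H2 would be further along than C8-C9 at the transition state holds: at the transition state, N2-H2 is further along than C8-C9. The two carbon-nitrogen bonds show a C4-N2 bond order of 1.36 at the transition state and a C8-N5 bond order of 1.55. Which atoms carry the charge in this arrangement? The calculation finds N2 with a charge of -0.73 e and N5 with a charge of -0.36 e, with C9 with a charge of -0.27 e. Over the whole set, on average the four forming and breaking bonds stand at 58% of their change in bond order, and this is a central transition state. The unevenness among the bonds is expressed by a synchronicity of 0.69 at the transition state.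

Only now does the question of height arise. A word on convention: unless something else is named, an energy here is an electronic energy at B3LYP-D3/TZVP in the gas phase, and a barrier is counted from the reactant as the data set optimised it on its own. The energies are the RGD1 data set's own, at B3LYP-D3/TZVP; the set assigned the saddle point to this reaction with a trained classifier and reports no path followed from it at a DFT level; bond orders and charges are ours, at B3LYP-D3(BJ)/def2-SVP on the data set's geometries. What is shown is thus one saddle point and two minima, on the terms just given. The calculation gives a barrier of 52.5 kcal/mol in electronic energy at B3LYP-D3/TZVP in the gas phase (above the reactant as the data set optimised it on its own). On this quantity, the blind forecast of 47.0 kcal/mol for the barrier in electronic energy at B3LYP-D3/TZVP in the gas phase (above the reactant as the data set optimised it on its own) came out 5.5 kcal/mol too low. How do the two sides compare? The calculation gives a reaction energy of -0.5 kcal/mol in electronic energy at B3LYP-D3/TZVP in the gas phase (between the molecules of the two sides, each as the data set optimised it on its own). For the back reaction it gives a reverse barrier of 52.9 kcal/mol in electronic energy at B3LYP-D3/TZVP in the gas phase (above the product as the data set optimised it on its own).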